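Question: for the step below, how high is the barrier at each level of theory on one set of geometries, and how far does the number differ from level to level?

The step is `Br[C:7]([CH:6]=[CH2:8])=[CH2:3].Fc1ccc([CH:2]=[O:9])cc1>>Fc1ccc([C@H:2]2[CH2:3][C:7](Br)=[CH:6][CH2:8][O:9]2)cc1`. In the left-hand partner, the four carbons C3, C7, C6 and C8 form an open chain with two double bonds. Bromine sits on the inner carbon C7, right next to the methylene end C3, and the other methylene end, C8, is attached to C6, which carries only hydrogen. In the second partner, the carbonyl carbon C2 bears one hydrogen and a benzene ring with fluorine in the para position, and O9 is its oxygen. The product is a six-membered ring of C2, C3, C7, C6, C8 and O9, with bromine on C7 and the fluorinated benzene ring on C2. Two bonds form, C3-C2 and C8-O9. C7-C6 rises to a double bond, and C3-C7, C6-C8 and C2-O9 each drop to a single bond.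

The step drawn here, read from left to right, is a hetero-Diels-Alder reaction of a diene with a heterodienophile. The transition state is endo, and at this saddle point the reacting atoms form a ring of six atoms.

The saddle point and the minima on both sides were optimised at B3LYP-D3(BJ)/def2-SVP in gas phase. Single points on those geometries supply the two other levels, ωB97M-V/def2-TZVP and ωB97X-D/def2-TZVP. What does each of them do to the barrier? How high is the barrier at each level? And what is the reaction energy at each?

For all that comes now, read every energy as electronic energy at B3LYP-D3(BJ)/def2-SVP in the gas phase unless the sentence names something else, and every barrier as measured from the separated molecules.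

The shifts come first. Set against B3LYP-D3(BJ)/def2-SVP, ωB97M-V/def2-TZVP//B3LYP-D3(BJ)/def2-SVP raises the barrier, counted from the separated molecules, by 5.2 kcal/mol, both in electronic energy in the gas phase. For the second single-point level, set against B3LYP-D3(BJ)/def2-SVP, ωB97X-D/def2-TZVP//B3LYP-D3(BJ)/def2-SVP raises the barrier, counted from the separated molecules, by 6.8 kcal/mol, both in electronic energy in the gas phase.

Now the barriers themselves, starting from the geometry's own level. The saddle point of this step lies at a 19.2 kcal/mol barrier at B3LYP-D3(BJ)/def2-SVP in the gas phase, in electronic energy, above the separated molecules. The first single point gives a 24.4 kcal/mol barrier at ωB97M-V/def2-TZVP//B3LYP-D3(BJ)/def2-SVP in the gas phase, in electronic energy, above the separated molecules. The second single point gives a 26.0 kcal/mol barrier at ωB97X-D/def2-TZVP//B3LYP-D3(BJ)/def2-SVP in the gas phase, in electronic energy, above the separated molecules.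

The ring product and the two starting molecules remain to be compared, in the same order of levels. The geometry's own level gives a -23.2 kcal/mol reaction energy at B3LYP-D3(BJ)/def2-SVP in the gas phase, in electronic energy, between the separate, relaxed molecules of the two sides. The first single point gives a -24.8 kcal/mol reaction energy at ωB97M-V/def2-TZVP//B3LYP-D3(BJ)/def2-SVP in the gas phase, in electronic energy, between the separate, relaxed molecules of the two sides. The second single point gives a -23.8 kcal/mol reaction energy at ωB97X-D/def2-TZVP//B3LYP-D3(BJ)/def2-SVP in the gas phase, in electronic energy, between the separate, relaxed molecules of the two sides.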